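The forecaster could see the structures, the bonds that change, the level and the medium. It could see no number of the calculation.

The reaction as drawn is `N#Cc1cccc([C:3]#[N+:1][O-:6])c1.CS[C:7]#[C:4]C>>CS[c:7]1[c:3](-c2cccc(C#N)c2)[n:1][o:6][c:4]1C`. As drawn, from left to right, this step is a 1,3-dipolar cycloaddition of a nitrile oxide to an alkyne. Partner A is `N#Cc1cccc([C:3]#[N+:1][O-:6])c1`, which bears N1, C3 and O6, and partner B is `C[C:4]#[C:7]SC`, which bears C4 and C7.

In partner A, C3 carries the phenyl ring with its cyano group, and N1 links C3 to O6. In partner B, C7 carries the methylthio group and C4 the methyl group, and these two carbons share a triple bond. Two bonds form, C3-C7 and O6-C4. They close a five-membered ring of C3, N1, O6, C4 and C7, with the aryl, methylthio and methyl groups on its three carbons.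

How high should the barrier be? The forecaster reasoned that the methylthio group would push electron density along the alkyne toward C4. The cyano-substituted ring was thought to leave C3 short of electrons. The forecaster judged the electronic match imperfect when C3 met the sulfur-bearing C7, and it expected that mismatch to cost some energy. Two linear partners and an activated dipole should still hold the barrier down.

How long should the new bonds be at the transition state? The forecaster expected C3-C7 to be the shorter of the two. The polarizable sulfur on C7 should encourage overlap at that carbon. O6-C4 should stay the longer bond.

What look should the transition state have? The forecaster reasoned that two pi bonds would be given up for two sigma bonds and a new ring, and it expected a strongly exothermic step. It concluded that both new bonds would still be long at the transition state. Such a transition state would be early.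

Now to the calculation, and to the energy between the two ends of the path. Here the level is ωB97M-V/def2-TZVP//B3LYP-D3(BJ)/def2-SVP in the gas phase, energies are told in electronic energy and a barrier is measured from the complex of the two partners, save where something else is named. The calculation arrives at a -78.8 kcal/mol reaction energy between the minima at the two ends of the path, in electronic energy at ωB97M-V/def2-TZVP//B3LYP-D3(BJ)/def2-SVP in the gas phase.

What does the climb from the separated molecules consist of? The cost of reshaping the partners is one part of it, and their attraction once reshaped is the other. The electronic distortion energy of partner B at B3LYP-D3(BJ)/def2-SVP in the gas phase, 8.4 kcal/mol, is smaller than that of partner A, 17.3 kcal/mol. The 17.3 kcal/mol of electronic energy to distort partner A, the 8.4 kcal/mol of electronic energy to distort partner B and the electronic interaction energy of -16.0 kcal/mol between them add up to the barrier of 9.7 kcal/mol in electronic energy above the separated molecules at B3LYP-D3(BJ)/def2-SVP in the gas phase. Starting from the complex, the same functional and basis set give a barrier that comes to 20.1 kcal/mol above the complex of the two partners, in electronic energy at B3LYP-D3(BJ)/def2-SVP in the gas phase. One caution: in a basis of this size each partner borrows the other's basis functions once the two are close, which lowers the complex and the transition state by a few kcal/mol against the separated molecules (basis-set superposition).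

Two continuum media come next, each asked about on its own. The barrier, counted from the separated molecules, rises by 2.3 kcal/mol on the way from the gas phase into the SMD (solvation model based on density) continuum model of toluene, at B3LYP-D3(BJ)/def2-SVP, in electronic energy. The barrier, counted from the separated molecules, rises by 2.9 kcal/mol on the way from the gas phase into the SMD (solvation model based on density) continuum model of acetonitrile, at B3LYP-D3(BJ)/def2-SVP, in electronic energy.

How high is the climb out of the complex? Several functionals answer on the same geometries. One of them gives a barrier that comes to 24.1 kcal/mol above the complex of the two partners, in electronic energy at M06-2X/def2-TZVP//B3LYP-D3(BJ)/def2-SVP in the gas phase. A second gives a barrier that comes to 20.1 kcal/mol above the complex of the two partners, in electronic energy at PBE0-D3(BJ)/def2-TZVP//B3LYP-D3(BJ)/def2-SVP in the gas phase. A third gives a barrier that comes to 23.1 kcal/mol above the complex of the two partners, in electronic energy at ωB97X-D/def2-SVP//B3LYP-D3(BJ)/def2-SVP in the gas phase. The functional named at the outset gives a barrier that comes to 21.2 kcal/mol above the complex of the two partners, in electronic energy at ωB97M-V/def2-TZVP//B3LYP-D3(BJ)/def2-SVP in the gas phase. The blind forecast of 15.0 kcal/mol for the barrier in electronic energy above the complex of the two partners at ωB97M-V/def2-TZVP//B3LYP-D3(BJ)/def2-SVP in the gas phase lies 6.2 kcal/mol under the calculated value.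

Where do the forming bonds stand at the saddle point? The optimised structure has a C3-C7 distance of 2.28 Å at the transition state. The forecast of 2.20 Å for C3-C7 is 0.08 Å shorter than the calculated value and counts as a hit. On the other side of the ring, the same structure has an O6-C4 distance of 2.29 Å. The forecast of 2.40 Å for O6-C4 is 0.11 Å longer than the calculated value and counts as a hit. The finished ring has a C3-C7 distance of 1.45 Å at the product end of the path and an O6-C4 distance of 1.34 Å.

What motion carries the system over the saddle point? The path has a single stage, and the saddle point has a single imaginary frequency of 406i cm-1. Of the stretching of the two forming bonds in the imaginary mode, C3-C7 makes up 63%, and of the stretching of the two forming bonds in the imaginary mode, O6-C4 makes up 37%.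

One question remains, the look of the transition state. By bond order is meant the Wiberg bond order in the IAO basis, by charge the IAO charge, at B3LYP-D3(BJ)/def2-SVP. The computed structure has a C3-C7 bond order of 0.25 at the transition state and an O6-C4 bond order of 0.20. Within the old framework of the partners it has an N1-O6 bond order of 1.42, a C3-N1 bond order of 2.10 and a C7-C4 bond order of 2.46. C3-C7 stands at 21% of its change in bond order, and O6-C4 stands at 17% of its change in bond order. The two forming bonds have made 19% of their change in bond order on average. The blind forecast that the transition state would be early holds: the transition state is early.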